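`CC(C)(C(F)(F)F)[C:9]#[CH:6].C[S:7][OH:2]>>CC(C)(C(F)(F)F)/[CH:9]=[CH:6]/[S@:7](C)=[O:2]`

`CCC(=O)C(C)(C)[C:9]#[CH:6].C[S:7][OH:2]>>CCC(=O)C(C)(C)/[CH:9]=[CH:6]/[S@:7](C)=[O:2]`

Read from left to right, both reactions drawn here are of one class: each is a syn addition of a sulfenic acid to an alkyne over five centres, giving the vinyl sulfoxide.

Both reactions share the sulfenic acid `C[S:7][OH:2]`, in which S7 carries a methyl group and the hydroxyl group O2-H2. Both also share a terminal alkyne unit: C6 bears a hydrogen and is triple-bonded to C9, and C9 is attached to a quaternary carbon with two methyl groups. The five centres are C9, C6, S7, O2 and H2. In the same step, C9-H2 forms, C6-S7 forms and O2-H2 breaks, C9-C6 drops to a double bond, and S7-O2 rises to a double bond. The one group that is changed stands on the quaternary carbon: in the trifluoromethyl member it is a carbon with three fluorines, and in the propanoyl member it is a ketone carbonyl carbon carrying an ethyl group. The quaternary carbon is next to C9 and forms and breaks no bond itself, and the changed group lies further off, its attached atom two bonds from C9. The products are the vinyl sulfoxides `C[S@:7](=[O:2])/[CH:6]=[CH:9]/C(C)(C)C(F)(F)F` and `CCC(=O)C(C)(C)/[CH:9]=[CH:6]/[S@:7](C)=[O:2]`. In each, O2 is the sulfoxide oxygen on S7, which keeps its methyl group, and S7 and the quaternary carbon stand on opposite sides of the new alkene.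

The two barriers have one kind of zero: the separated molecules; the level B3LYP-D3(BJ)/def2-SVP and the gas phase hold for every barrier here; both kinds of energy rest on the geometries computed at B3LYP-D3(BJ)/def2-SVP, and the harmonic frequencies are computed there too; a gap is called only where it is larger than 1.0 kcal/mol; to get the zero-point-corrected energy, the harmonic vibrations' zero-point energy is added to the electronic energy. The trifluoromethyl member comes to a barrier of 7.3 kcal/mol in electronic energy, the propanoyl member to one of 8.6 kcal/mol, a gap of 1.3 kcal/mol with the trifluoromethyl member as the lower. The trifluoromethyl member's barrier stands at 6.1 kcal/mol and the propanoyl member's at 7.4 kcal/mol in the zero-point-corrected energy: the trifluoromethyl member has the lower one, by 1.3 kcal/mol. With the change of the kind of energy the trifluoromethyl member's barrier moves by -1.2 kcal/mol and the propanoyl member's by -1.2 kcal/mol; the gap, the propanoyl member's barrier less the trifluoromethyl member's, stays at +1.3 kcal/mol: no move, to the tenth. With 208 pairs of 166 reactions of this class counted, the sizes of the moves have these medians: 1.3 kcal/mol for a barrier, 0.2 kcal/mol for a gap; for eight of ten gaps the move is 0.4 kcal/mol or less; the order that is called in electronic energy, in 96 pairs, stands in the zero-point-corrected energy in 91, is turned round in none and is too close to call in 5; this pair is among those counted. As for a further pair of this class, carry the gap over from electronic energy to the zero-point-corrected energy unchanged and allow 0.4 kcal/mol, which covers eight cases of ten; a single barrier is another matter: its median move, 1.3 kcal/mol, is at least twice the gap's, 0.2 kcal/mol; the 0.4 kcal/mol comes from the spread of the gaps' moves and holds nothing of the error of the harmonic treatment. This pair's own move of the gap, 0.0 kcal/mol, lies within the 0.4 kcal/mol of eight in ten; the pair's order holds: the trifluoromethyl member has the lower barrier in electronic energy and in the zero-point-corrected energy.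

How often such an estimate holds was counted on some computed cases of the class; for further cases it may hold less often.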